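Let us look at what sits around the reacting atoms in `C[Si](C)(C)Oc1cc[c:9]([N:4]=[N+:1]=[N-:5])[n:8]c1>>C[Si](C)(C)Oc1cc[c:9]2[n:4][n:1][n:5][n:8]2c1`. The azide chain is attached to C9 through N4, and it runs from N4 over N1 to N5, the nitrogen at its end. Next to C9 in the pyridine ring stands the ring nitrogen N8. N8 has a ring carbon bearing a hydrogen as its other neighbour, and then comes the carbon that carries the trimethylsilyloxy group. On the right of the arrow, N5 is bonded to N8. So N8-N5 forms, and C9, N4, N1, N5 and N8 make up a five-membered ring fused to the pyridine ring.

As drawn, from left to right, this step is an azide-tetrazole ring closure.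

We found the saddle point of this step and the minima on both sides by optimisation at B3LYP-D3(BJ)/def2-SVP, and every other level on our board is a single point on those geometries. How high is the barrier? What is the reaction energy? And how far do these two numbers differ from level to level?

The level is B3LYP-D3(BJ)/def2-SVP in the gas phase and the energies are given in electronic energy, unless something else is named; a barrier is counted from the reactant at its lowest located minimum. For the climb from the azide to the saddle point, the calculation finds a barrier of 21.0 kcal/mol in electronic energy above the reactant at its lowest located minimum at B3LYP-D3(BJ)/def2-SVP in the gas phase. The whole step comes to a reaction energy of 1.2 kcal/mol in electronic energy between the separate, relaxed molecules of the two sides at B3LYP-D3(BJ)/def2-SVP in the gas phase.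

Now we take the other entries one at a time, beginning with B3LYP/6-31G(d). This level gives the step a barrier of 18.8 kcal/mol in electronic energy above the reactant at its lowest located minimum at B3LYP/6-31G(d)//B3LYP-D3(BJ)/def2-SVP in the gas phase. Its second number is a reaction energy of -1.2 kcal/mol in electronic energy between the separate, relaxed molecules of the two sides at B3LYP/6-31G(d)//B3LYP-D3(BJ)/def2-SVP in the gas phase. Going from B3LYP-D3(BJ)/def2-SVP to B3LYP/6-31G(d)//B3LYP-D3(BJ)/def2-SVP, in electronic energy in the gas phase, lowers the barrier, counted from the reactant at its lowest located minimum, by 2.2 kcal/mol.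

Let us write PBE0-D3(BJ)/def2-SVP on the board next. The saddle point now comes out with a barrier of 21.1 kcal/mol in electronic energy above the reactant at its lowest located minimum at PBE0-D3(BJ)/def2-SVP//B3LYP-D3(BJ)/def2-SVP in the gas phase. For the two ends we have a reaction energy of -3.2 kcal/mol in electronic energy between the separate, relaxed molecules of the two sides at PBE0-D3(BJ)/def2-SVP//B3LYP-D3(BJ)/def2-SVP in the gas phase. Going from B3LYP-D3(BJ)/def2-SVP to PBE0-D3(BJ)/def2-SVP//B3LYP-D3(BJ)/def2-SVP, in electronic energy in the gas phase, moves the barrier, counted from the reactant at its lowest located minimum, by 0.1 kcal/mol, which counts as about the same.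

Then we turn to M06-2X/6-31G(d). There the calculation has a barrier of 21.5 kcal/mol in electronic energy above the reactant at its lowest located minimum at M06-2X/6-31G(d)//B3LYP-D3(BJ)/def2-SVP in the gas phase. The step as a whole carries a reaction energy of -5.0 kcal/mol in electronic energy between the separate, relaxed molecules of the two sides at M06-2X/6-31G(d)//B3LYP-D3(BJ)/def2-SVP in the gas phase. Going from B3LYP-D3(BJ)/def2-SVP to M06-2X/6-31G(d)//B3LYP-D3(BJ)/def2-SVP, in electronic energy in the gas phase, moves the barrier, counted from the reactant at its lowest located minimum, by 0.5 kcal/mol, which counts as about the same.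

Two entries remain, and they share a name with different basis sets. With ωB97X-D/6-311+G(d,p) we read a barrier of 21.2 kcal/mol in electronic energy above the reactant at its lowest located minimum at ωB97X-D/6-311+G(d,p)//B3LYP-D3(BJ)/def2-SVP in the gas phase. The ends of the step stand at a reaction energy of -3.6 kcal/mol in electronic energy between the separate, relaxed molecules of the two sides at ωB97X-D/6-311+G(d,p)//B3LYP-D3(BJ)/def2-SVP in the gas phase. Going from B3LYP-D3(BJ)/def2-SVP to ωB97X-D/6-311+G(d,p)//B3LYP-D3(BJ)/def2-SVP, in electronic energy in the gas phase, moves the barrier, counted from the reactant at its lowest located minimum, by 0.2 kcal/mol, which counts as about the same.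

The final entry is ωB97X-D/def2-TZVP. The saddle point here has a barrier of 22.1 kcal/mol in electronic energy above the reactant at its lowest located minimum at ωB97X-D/def2-TZVP//B3LYP-D3(BJ)/def2-SVP in the gas phase. For the whole step we write down a reaction energy of -3.3 kcal/mol in electronic energy between the separate, relaxed molecules of the two sides at ωB97X-D/def2-TZVP//B3LYP-D3(BJ)/def2-SVP in the gas phase. Going from B3LYP-D3(BJ)/def2-SVP to ωB97X-D/def2-TZVP//B3LYP-D3(BJ)/def2-SVP, in electronic energy in the gas phase, raises the barrier, counted from the reactant at its lowest located minimum, by 1.1 kcal/mol.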